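We start from what is drawn: `Cc1cc(C(=O)C(F)(F)F)c[n:2]c1.C[C:5](=[O:8])[O:4][OH:1]>>Cc1cc(C(=O)C(F)(F)F)c[n+:2]([O-:1])c1.C[C:5]([OH:8])=[O:4]`. The ring nitrogen N2 carries no substituent, and each ring carbon beside it bears a hydrogen. The next ring carbons on either side bear a methyl group and a trifluoroacetyl group. In the other molecule, O1 carries H1 and is bonded to O4. O4 is bonded to C5, and C5 also carries the double-bonded O8 and a methyl group. Two bonds form, N2-O1 and H1-O8, and two break, O1-O4 and O1-H1. In the drawn products C5-O8 drops to a single bond and O4-C5 rises to a double bond. As drawn, from left to right, this step is an oxidation of a pyridine at nitrogen to its N-oxide by a peracid.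

How high is the barrier of this step? And when we say "the barrier", which number do we mean, given that one saddle point can carry several? We need a convention now: what follows is electronic energy at ωB97M-V/def2-TZVP on geometries from B3LYP-D3(BJ)/def2-SVP in the gas phase, with each barrier counted from the separated molecules, wherever nothing else is named. The calculation gives this step a 25.4 kcal/mol barrier at ωB97M-V/def2-TZVP//B3LYP-D3(BJ)/def2-SVP in the gas phase, in electronic energy, above the separated molecules.

Let us go from one kind of energy to the next. Next on the board comes a 25.0 kcal/mol barrier at ωB97M-V/def2-TZVP//B3LYP-D3(BJ)/def2-SVP in the gas phase, in electronic energy with zero-point energy, above the separated molecules. Beneath it we write a 25.2 kcal/mol barrier at ωB97M-V/def2-TZVP//B3LYP-D3(BJ)/def2-SVP in the gas phase, in enthalpy, above the separated molecules. Free energy is the next entry, and here we have a 35.5 kcal/mol barrier at ωB97M-V/def2-TZVP//B3LYP-D3(BJ)/def2-SVP in the gas phase, in free energy (harmonic, 1 atm), above the separated molecules. Seen as a shift, the barrier, counted from the separated molecules, rises by 10.1 kcal/mol when free energy (harmonic, 1 atm) takes the place of electronic energy at B3LYP-D3(BJ)/def2-SVP in the gas phase. The treatment of the low modes comes next, and it gives a 37.5 kcal/mol barrier at ωB97M-V/def2-TZVP//B3LYP-D3(BJ)/def2-SVP in the gas phase, in free energy (low modes after Grimme, 1 atm), above the separated molecules. As a shift, the barrier, counted from the separated molecules, rises by 12.1 kcal/mol when free energy (low modes after Grimme, 1 atm) takes the place of electronic energy at B3LYP-D3(BJ)/def2-SVP in the gas phase.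

A standard state is the reference concentration or pressure at which every species is taken to stand when its free energy is quoted, and for dissolved molecules that reference is a concentration. That choice of reference gives a 33.6 kcal/mol barrier at ωB97M-V/def2-TZVP//B3LYP-D3(BJ)/def2-SVP in the gas phase, in free energy (harmonic, 1 M), above the separated molecules. With the low modes treated as before, we reach a 35.6 kcal/mol barrier at ωB97M-V/def2-TZVP//B3LYP-D3(BJ)/def2-SVP in the gas phase, in free energy (low modes after Grimme, 1 M), above the separated molecules.

Now we keep the structures and ask what the other methods give. Level after level on the same structures (the saddle point and the minima on both sides, from B3LYP-D3(BJ)/def2-SVP), the barrier in electronic energy above the separated molecules in the gas phase reads 15.0 kcal/mol at B3LYP-D3(BJ)/def2-SVP, 16.7 kcal/mol at B3LYP-D3(BJ)/def2-TZVP, 27.9 kcal/mol at M06-2X/6-31G(d) and 25.4 kcal/mol at ωB97M-V/def2-TZVP. Let us set two of these against the level of the geometry. With B3LYP-D3(BJ)/def2-SVP as the reference, B3LYP-D3(BJ)/def2-TZVP//B3LYP-D3(BJ)/def2-SVP gives a barrier, counted from the separated molecules, that is 1.7 kcal/mol higher, in electronic energy in the gas phase. One further comparison stands beside it: with B3LYP-D3(BJ)/def2-SVP as the reference, M06-2X/6-31G(d)//B3LYP-D3(BJ)/def2-SVP gives a barrier, counted from the separated molecules, that is 12.9 kcal/mol higher, in electronic energy in the gas phase.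

Where does the step lead? The calculation ends the path on a -30.0 kcal/mol reaction energy at B3LYP-D3(BJ)/def2-SVP in the gas phase, in electronic energy, between the minima at the two ends of the path. It also gives a -26.3 kcal/mol reaction energy at ωB97M-V/def2-TZVP//B3LYP-D3(BJ)/def2-SVP in the gas phase, in electronic energy, between the minima at the two ends of the path.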